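Bonds to track in `C1C[C:3]([CH3:6])=[C:4]([N-:2][N+:1]#[C:8]C2CC2)C1>>C1C[C:3](=[CH2:6])/[C:4](=[N:2]\[N:1]=[CH:8]\C2CC2)C1`: H6-C6 breaks and H6-C8 forms. Reading the left side: C6 is the methyl carbon, attached to C3 of a five-membered ring, and C3 is double-bonded to C4. C4 carries N2, N2 carries N1, and N1 is triple-bonded to C8, which bears the cyclopropyl ring. N2 has the negative formal charge and N1 the positive one. So H6 has to get from one end of a chain to the other: C6, C3, C4, N2, N1, C8. Reading the right side: C6-C3 rises to a double bond, giving a methylene end on the ring. C4-N2 rises to a double bond, and C3-C4 drops to a single bond. N1-C8 is drawn double there, C8 now carries the former H6 and the cyclopropyl ring, and both formal charges are gone.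

The step drawn here, read from left to right, is a [1,6] shift of hydrogen from a methyl group, cis to the dipole on the far carbon of the vinyl group, to the nitrile carbon of an N-vinyl nitrile imine, giving an azine. This shift is one of two rival steps of this nitrile imine, and this calculation does not show it to beat the other, ring closure to a 4H-pyrazole.

The questions for this one saddle point: how high does it stand above the reactant, how far does that number depend on the level, and where does the product lie?

The saddle point and the minima on both sides were optimised at B3LYP-D3(BJ)/def2-SVP in the gas phase; B3LYP-D3(BJ)/6-31G(d) and PBE0-D3(BJ)/def2-SVP are single points on those structures. Convention for everything below: energies are given in electronic energy at B3LYP-D3(BJ)/def2-SVP in the gas phase and a barrier is counted from the reactant at its lowest located minimum, unless something else is named.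

Shifts go down before the barriers in these notes. What does a change of basis set do to the barrier? In electronic energy in the gas phase, the change from B3LYP-D3(BJ)/def2-SVP to B3LYP-D3(BJ)/6-31G(d)//B3LYP-D3(BJ)/def2-SVP moves the barrier, counted from the reactant at its lowest located minimum, by 0.5 kcal/mol: the two values count as about the same. And a change of functional, with the basis set kept? In electronic energy in the gas phase, the change from B3LYP-D3(BJ)/def2-SVP to PBE0-D3(BJ)/def2-SVP//B3LYP-D3(BJ)/def2-SVP moves the barrier, counted from the reactant at its lowest located minimum, by 0.9 kcal/mol: the two values count as about the same.

Now the barriers themselves, in the same order of levels: with the saddle point and the minima on both sides kept as optimised at B3LYP-D3(BJ)/def2-SVP, the barrier in electronic energy above the reactant at its lowest located minimum in the gas phase comes to 25.6 kcal/mol at B3LYP-D3(BJ)/def2-SVP, 25.1 kcal/mol at B3LYP-D3(BJ)/6-31G(d) and 24.7 kcal/mol at PBE0-D3(BJ)/def2-SVP.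

Last question, the product side. The step comes out with a -19.1 kcal/mol reaction energy at B3LYP-D3(BJ)/def2-SVP in the gas phase, in electronic energy, between the reactant and the product, each at its lowest located minimum. Next comes a -20.9 kcal/mol reaction energy at B3LYP-D3(BJ)/6-31G(d)//B3LYP-D3(BJ)/def2-SVP in the gas phase, in electronic energy, between the reactant and the product, each at its lowest located minimum. The other single point gives a -18.0 kcal/mol reaction energy at PBE0-D3(BJ)/def2-SVP//B3LYP-D3(BJ)/def2-SVP in the gas phase, in electronic energy, between the reactant and the product, each at its lowest located minimum.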